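`COC(=O)[C:8](/[CH:1]=[N:4]/C1OCCO1)=[N+:7]=[N-:5]`

A methyl ester group sits on C8 and a single hydrogen on C1 in the reaction `COC(=O)[C:8](/[CH:1]=[N:4]/C1OCCO1)=[N+:7]=[N-:5]>>COC(=O)[c:8]1[cH:1][n:4](C2OCCO2)[n:5][n:7]1`. As drawn, from left to right, this step is a ring closure of an alpha-diazoimine to a 1,2,3-triazole. The reactant `COC(=O)[C:8](/[CH:1]=[N:4]/C1OCCO1)=[N+:7]=[N-:5]` holds an open chain of five atoms that matter here: N5, N7, C8, C1 and N4, in that order. N5 is the terminal nitrogen of the diazo group and bears the formal negative charge. N7, the central diazo nitrogen, bears the formal positive charge and is doubly bonded to both N5 and C8. C8 carries the ester group through its carbonyl carbon and is singly bonded to C1. C1 is doubly bonded to the imine nitrogen N4. N4 bears the remaining substituent, a saturated five-membered ring of three carbon atoms and two oxygen atoms, attached through the carbon that stands between the two oxygens. The two ends of the chain, N4 and N5, are the atoms that must join. N4-N5 is the new bond, and it closes a five-membered ring of C8, C1, N4, N5 and N7. C1-C8, single as drawn in the reactant, gains double-bond character. N4-C1, N7-C8 and N7-N5, each double as drawn in the reactant, become bonds of the new ring. In the product `COC(=O)[c:8]1[cH:1][n:4](C2OCCO2)[n:5][n:7]1`, N4 bears the saturated ring as its substituent, C1 bears its hydrogen, C8 bears the ester group, and neither N5 nor N7 bears a formal charge. Electronic energies in the gas phase, barriers from the reactant at its lowest located minimum; both levels on geometries from B3LYP-D3(BJ)/def2-SVP. From B3LYP/def2-SVP to B3LYP-D3(BJ)/def2-SVP this step's barrier goes from 8.9 kcal/mol to 7.9 kcal/mol: by -1.0 kcal/mol. Eight of ten of the 71 steps of its class computed alike show a move between -1.0 kcal/mol and +0.2 kcal/mol, with a median of -0.6 kcal/mol: this step lies at the lower edge of that span. In eight of ten or more of these steps the class's median, added to the barrier at B3LYP/def2-SVP, gave the barrier at B3LYP-D3(BJ)/def2-SVP to within 0.8 kcal/mol: on a next step of the class computed alike allow for that much. This step's own sum, 8.3 kcal/mol, misses its barrier at B3LYP-D3(BJ)/def2-SVP by 0.4 kcal/mol: within the allowance; without the median added the miss is 1.0 kcal/mol; this step is itself among the 71 steps counted.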